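In `[CH2:1]=[CH2:7].C[CH:3]1C[C:6]1(C)[CH3:4]>>C[CH:3](C[C:6](C)=[CH2:4])[CH2:7][CH3:1]`, two bonds have to form, H4-C1 and C3-C7, and two have to break, C4-H4 and C6-C3. The three-membered ring of `C[CH:3]1C[C:6]1(C)[CH3:4]` opens at C6-C3, and C3, which carries a methyl group, takes up C7 of ethene. H4 leaves C4, the carbon of the methyl group on C6, and ends on C1. C6-C4 rises to a double bond, and C7-C1 drops to a single bond. The product `[CH2:4]=[C:6](C)C[CH:3](C)[CH2:7][CH3:1]` carries the double bond between C6 and C4, and C3 now bears an ethyl group made of the two carbons of ethene, with the former H4 on C1.

At the saddle point, C1, C7, C3, C6, C4 and H4 form a ring of six atoms. This saddle point and the minima on both sides were optimised at B3LYP-D3(BJ)/def2-SVP in the gas phase. Two other levels, B3LYP/def2-SVP and ωB97M-V/def2-TZVP, are single points on those geometries. How high is the barrier at the level of the geometries? How far does the number differ at each of the other two levels, and in which direction? What follows is electronic energy at B3LYP-D3(BJ)/def2-SVP in the gas phase wherever nothing else is named, with each barrier counted from the separated molecules.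

The differences come now, and the barriers themselves come behind them. For the first of the single points, set against B3LYP-D3(BJ)/def2-SVP, B3LYP/def2-SVP//B3LYP-D3(BJ)/def2-SVP raises the barrier, counted from the separated molecules, by 8.2 kcal/mol, both in electronic energy in the gas phase. For the second, set against B3LYP-D3(BJ)/def2-SVP, ωB97M-V/def2-TZVP//B3LYP-D3(BJ)/def2-SVP raises the barrier, counted from the separated molecules, by 10.2 kcal/mol, both in electronic energy in the gas phase. Taken in the same order of levels, keeping the structures of the saddle point and of the minima on both sides as B3LYP-D3(BJ)/def2-SVP gave them, the barrier in electronic energy above the separated molecules in the gas phase is 57.8 kcal/mol at B3LYP-D3(BJ)/def2-SVP, 66.0 kcal/mol at B3LYP/def2-SVP and 67.9 kcal/mol at ωB97M-V/def2-TZVP.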